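A: No bond forms or breaks in this step, and the start and the end are drawn alike, as this one structure: `[c:6]1([Cl:2])[c:1]([cH:9]ccc1)-[n:8]1[n:3]c2c(c(nn(c2=O)CC)COC)[c:4]1[CH3:5]`

B: The moving part is the chlorophenyl ring on N8, which turns about N8-C1 against the fused bicycle. The step is a turn around the bond between two aromatic rings, through the flat form.

A: What sits around that axis?

B: Of the four atoms beside the axis, N3 is bare, C4 bears a methyl group, C9 bears a hydrogen and C6 bears a chlorine.

A: Which way does this passage go?

B: Going through the plane brings C4 past C9 and N3 past C6.

A: Who supplies the numbers?

B: The neural network potential OrbMol v2 supplied the geometries and energies.

A: A forecaster saw only the drawing and the motion before any of that was run. Retell the thinking first.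

B: The forecaster read the chlorine and the methyl group as both pushing against a flat arrangement, with the lone pair on N3 repelling the chlorine as well, and pictured well twisted rings at the start, the chlorine on the nitrogen side, with conjugation into the electron-poor bicycle too weak to resist. It took this passage as the easier of the possible flat forms, since it avoided any meeting of chlorine and methyl. It charged a penalty for the methyl against the ortho hydrogen, softened by the wide exterior angles of the five-membered ring and by the methyl rotating to present its hydrogens. It charged a somewhat heavier penalty for the chlorine against the lone pair on N3, a tight contact with both steric and electrostatic repulsion. It let splaying of the bond angles at N8 and C1 relieve part of this and regained conjugation return a little energy, while the neighbouring fused ring buttressed the methyl and stiffened its bending away. It set aside the ethyl, methoxymethyl and carbonyl groups as too remote to matter, and it committed to a modest barrier.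

A: Now for the calculation. The zero is the first minimum, in gas-phase electronic energy.

B: The path gives a climb of 14.3 kcal/mol to the saddle point. The path began from one initial conformer.

A: How does the forecast stand on that barrier?

B: The guess for the barrier, 6.5 kcal/mol, lay 7.8 kcal/mol too low.

A: And the far side of the path?

B: The end lies at 0.2 kcal/mol against the start, which counts as level.

A: How does the twist run?

B: The twist about N8-C1 moves from about 70° at the outset to 0° at the top and to about 75° at the finish. The dihedral angle C4-N8-C1-C6 measures 180° at the top. On the twist at the start the forecaster offered 68°, which is about 2° too narrow.

A: What happens at the contacts?

B: At the top, where C4 meets C9, H5···H9 is down to 1.97 Å. At the top, where N3 meets C6, N3···Cl2 is down to 2.79 Å.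

A: And the axis with its frame?

B: N8-C1 moves from 1.42 Å through 1.44 Å at the top to 1.42 Å. The angle N8-C1-C9 is 119° at all three points.

A: What reference stands behind those numbers?

B: The potential aims to copy ωB97M-V in def2-TZVPD.

A: What is the reach of this work?

B: Only this passage was computed, not the one that brings C4 past C6.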